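If the trifluoromethyl group on the nitrile is exchanged for a 3,5-difluorophenyl group, what happens to the ring-forming step?

Which of the two new bonds answers to that exchange at the transition state? Let us read the structures before any energy. The trifluoromethyl reaction is drawn as `N#Cc1cccc([C:5]#[N+:6][CH2-:3])c1.FC(F)(F)[C:1]#[N:9]>>N#Cc1cccc([C:5]2=[N:6][CH2:3][N:9]=[C:1]2C(F)(F)F)c1`. Take the molecule `[CH2-:3][N+:6]#[C:5]c1cccc(C#N)c1` from its two ends. C3 is a methylene end with a formal negative charge, bonded to N6, which carries a formal positive charge. N6 is triple-bonded to C5, and C5 carries the benzene ring with its cyano group. The partner, `[N:9]#[C:1]C(F)(F)F`, offers C1 triple-bonded to N9. The new bonds are C5-C1 and C3-N9. The product holds a five-membered ring.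

The other reaction is drawn as `N#Cc1cccc([C:5]#[N+:6][CH2-:3])c1.Fc1cc(F)cc([C:1]#[N:9])c1>>N#Cc1cccc([C:5]2=[N:6][CH2:3][N:9]=[C:1]2c2cc(F)cc(F)c2)c1`. Its partner is `[N:9]#[C:1]c1cc(F)cc(F)c1`, and the labelled atoms are the same ones. The exchanged group sits directly on C1, an atom that gains a bond, and one atom away from N9, which gains a bond as well.

Three things are open. How high is the barrier in each member? What happens at C5-C1, the bond at the group's own atom? What happens at C3-N9, the bond at the neighbouring atom?

Start with the energies: what follows is electronic energy at ωB97M-V/def2-TZVP on geometries from B3LYP-D3(BJ)/def2-SVP in the gas phase, with each barrier counted from the separated molecules, wherever nothing else is named. In the calculation, from the trifluoromethyl member to the 3,5-difluorophenyl member the barrier in electronic energy above the separated molecules at ωB97M-V/def2-TZVP//B3LYP-D3(BJ)/def2-SVP in the gas phase goes up by 7.2 kcal/mol, from -1.2 kcal/mol to 6.0 kcal/mol.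

Now to the transition states, and to the bond at C1. In the optimised structures, C5-C1 at the transition state of the trifluoromethyl member, 2.25 Å, and that bond at the transition state of the 3,5-difluorophenyl member, 2.24 Å, are about the same. Then comes the bond at N9, the neighbour of the group's atom. For this bond, C3-N9 at the transition state of the 3,5-difluorophenyl member, 2.35 Å, is shorter than that bond at the transition state of the trifluoromethyl member, 2.54 Å.

How far have the two new bonds come? For that we need a measure: by bond order is meant the Wiberg bond order in the IAO basis, at B3LYP-D3(BJ)/def2-SVP. On that measure, the mean share of their change in bond order that the two forming bonds have made at the transition state of the 3,5-difluorophenyl member, 24%, is larger than that at the transition state of the trifluoromethyl member, 18%. As for the place on the path, the transition state is early in both members.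

How evenly do the two bonds change? Computed, the synchronicity at the transition state of the 3,5-difluorophenyl member, 0.93, is larger than that at the transition state of the trifluoromethyl member, 0.77. Within the second member, C5-C1 and C3-N9 are about equally far along at the transition state of the 3,5-difluorophenyl member.

Where does each step end? On the product side, the reaction energy in electronic energy between the separate, relaxed molecules of the two sides at ωB97M-V/def2-TZVP//B3LYP-D3(BJ)/def2-SVP in the gas phase for the 3,5-difluorophenyl member, -65.5 kcal/mol, is higher than that for the trifluoromethyl member, -73.0 kcal/mol. Back to the barriers once more, the barrier in electronic energy above the separated molecules at B3LYP-D3(BJ)/def2-SVP in the gas phase for the trifluoromethyl member, -5.0 kcal/mol, is lower than that for the 3,5-difluorophenyl member, 2.8 kcal/mol.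

Does the barrier go along with the C3-N9 distance at the transition state in this pair?

In this pair the lower barrier in electronic energy above the separated molecules at ωB97M-V/def2-TZVP//B3LYP-D3(BJ)/def2-SVP in the gas phase goes with the longer C3-N9 distance at the transition state.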